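What sits on and next to the reacting atoms in `C[C@H:6]1[CH:7]=[C:5](C2CC2)[CH2:1][N:3]=[N:2]1>>C/[CH:6]=[CH:7]/[C:5](C1CC1)=[CH2:1].[N:3]#[N:2]`? The reactant is a six-membered ring, and its atoms run C6, C7, C5, C1, N3, N2 and back to C6. C6 carries a methyl group and one hydrogen, and it is a stereocentre as drawn. C7 carries one hydrogen. C5 carries the cyclopropyl group. C1 is a methylene group joined to C5 and to N3. The two nitrogens carry no substituent. The ring holds two double bonds as drawn: one joins C7 and C5, the other joins N3 and N2.

Which bonds must change? C6-N2 breaks and C1-N3 breaks, which are the two links that tie the nitrogen pair into the ring. No pair of atoms that was unbonded in the reactant becomes bonded. C6-C7 rises to a double bond, C5-C1 rises to a double bond, and C7-C5 drops to a single bond. N3-N2 becomes the triple bond of the nitrogen molecule, `N#N`.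

What remains of the ring? The four carbons now form an open chain, the diene `[CH2:1]=[C:5](/[CH:7]=[CH:6]/C)C1CC1`. The methyl group stays on C6, the cyclopropyl group stays on C5, and C1 is a methylene end. The three-membered ring is drawn intact on both sides of the arrow. The stereocentre at C6 is gone in the diene, where the C6-C7 double bond is drawn trans.

How high is the saddle point that links the ring to the two products? All of these bond changes belong to one step.

No structure was relaxed in a solvent: each number there rests on single points at the gas-phase geometries and is set against the gas phase; energies are electronic, at B3LYP-D3(BJ)/def2-SVP, the barrier counted from the minimum at the reactant end of the path; 0.5 kcal/mol or less counts as about the same. For this opening of the ring, the calculation gives a barrier of 9.7 kcal/mol in the gas phase.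

For acetonitrile, the conductor-like model raises the barrier by 1.9 kcal/mol; SMD raises it by 2.5 kcal/mol. For toluene, the conductor-like model raises the barrier by 1.1 kcal/mol; SMD raises it by 1.4 kcal/mol. Acetonitrile leaves the barrier 0.8 kcal/mol above where toluene leaves it, both in the conductor-like model.

The charges are IAO charges. The labelled atoms are the four ring carbons C6, C7, C5 and C1 and the two ring nitrogens N2 and N3 as drawn; at them C6-N2 and C1-N3 break, C6-C7 and C5-C1 rise to double bonds, C7-C5 drops to a single bond and N3-N2 becomes a triple bond. Signs aside, the labelled atoms bear about as much charge at the transition state as at the reactant end of the path. In every 100 steps computed alike whose labelled atoms bear about as much charge, signs aside, at the transition state, acetonitrile in the conductor-like model lowers the barrier in 48, raises it in 17 and leaves it about the same in 35: this step belongs to the 17 with the higher barrier; in SMD acetonitrile raises this step's barrier.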